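We begin at the board, with the drawing the forecaster had in front of it: `O=[N+]([O-])c1cccc([C:6]([S:9][CH2:7][CH:5]=[CH2:8])=[CH2:1])c1>>O=[N+]([O-])c1cccc([C:6](=[S:9])[CH2:1][CH2:8][CH:5]=[CH2:7])c1`. The forecaster pictured a cyclic array of six atoms, with S9, C6 and C1 on the vinyl side and C7, C5 and C8 on the allyl side.

As drawn, from left to right, this step is a Claisen-type [3,3]-sigmatropic rearrangement of an allyl vinyl or allyl aryl ether, sulfide or amine.

Let us read the drawing slowly. S9 is bonded to C6 and to the methylene carbon C7. C6 carries the aryl ring, whose nitro group stands meta, and C6 is double-bonded to the terminal carbon C1. C7 is joined to C5, and C5 is double-bonded to the terminal carbon C8. Going across to the product, S9-C7 breaks and C1-C8 forms. C6-S9 rises to a double bond, C1-C6 drops to a single bond, C7-C5 rises to a double bond, and C5-C8 drops to a single bond.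

What does somebody holding only these structures make of them? The forecaster reasoned that the carbon-sulfur bond should be easy to stretch. It expected a sulfur rearrangement of this type to need milder conditions than its oxygen analogue. It also expected the aryl group on C6 to conjugate with the developing thiocarbonyl and to lower the barrier somewhat. The forecaster judged that the remote meta nitro group should add a slight lowering at most. The forecaster inferred a figure for the barrier from these points. The forecaster expected the breaking bond to be stretched a long way at the transition state. It expected the forming bond between the two terminal methylene carbons to stay rather long as well. The forecaster reasoned that the weak carbon-sulfur double bond should leave the product thioketone with little advantage over the reactant. It concluded that the transition state should sit roughly midway along the path.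

Now we turn to the optimised saddle point, where the reacting atoms form a ring of six atoms in a chair. Our yardstick for the forming bond is C1-C8 at 1.55 Å at the product end of the path. The optimised geometry has C1-C8 at 2.10 Å at the transition state. The forecast of 2.28 Å for C1-C8 proved 0.18 Å too long. Our yardstick for the breaking bond is S9-C7 at 1.85 Å at the reactant end of the path. The same geometry has S9-C7 at 2.27 Å at the transition state. The forecast of 2.45 Å for S9-C7 proved 0.18 Å too long.

How far have the bonds come? The charges are IAO charges and the bond orders are of Wiberg's kind, in the IAO basis, at B3LYP-D3(BJ)/def2-SVP. The two bonds that form and break stand at a C1-C8 bond order of 0.45 at the transition state and an S9-C7 bond order of 0.50. Around the ring we also find a C6-S9 bond order of 1.32 and a C7-C5 bond order of 1.42. The remaining pair has a C1-C6 bond order of 1.43 and a C5-C8 bond order of 1.44. C1-C8 has covered 46% of the way to its product bond order, and S9-C7 has covered 48% of the way to its product bond order. At the transition state, S9-C7 and C1-C8 are about equally far along. On average the two forming and breaking bonds stand at 47% of their change in bond order at the transition state. The blind forecast that the transition state would be central holds: the transition state is central. Along the path the bonds change in one stage. On the sulfur atom the calculation has 0.12 e on S9 at the reactant end of the path and -0.02 e on S9 at the transition state.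

That leaves the energies. Unless something else is named, barriers are counted from the minimum at the reactant end of the path and given in electronic energy, in the gas phase, at PBE0-D3(BJ)/def2-TZVP//B3LYP-D3(BJ)/def2-SVP. Between the two ends the calculation has a -2.5 kcal/mol reaction energy in electronic energy between the minima at the two ends of the path at PBE0-D3(BJ)/def2-TZVP//B3LYP-D3(BJ)/def2-SVP in the gas phase. The climb to the saddle point comes out as a 20.2 kcal/mol barrier in electronic energy above the minimum at the reactant end of the path at PBE0-D3(BJ)/def2-TZVP//B3LYP-D3(BJ)/def2-SVP in the gas phase. The blind forecast of 24.5 kcal/mol for the barrier in electronic energy above the minimum at the reactant end of the path at PBE0-D3(BJ)/def2-TZVP//B3LYP-D3(BJ)/def2-SVP in the gas phase proved 4.3 kcal/mol too high.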